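The forecaster thought at once of a cycloaddition in which a four-carbon diene unit adds across one carbon-carbon double bond. The drawn structures show what must happen. In `CC(=O)O/[CH:1]=[CH:7]/[CH:6]=[CH2:5].O=C1OC(=O)[CH:3]=[CH:2]1>>CC(=O)O[C@@H:1]1[CH:7]=[CH:6][CH2:5][C@H:2]2C(=O)OC(=O)[C@@H:3]12` the chain C1, C7, C6, C5 of one molecule meets the pair C2 and C3 of the other. C5-C2 forms and C1-C3 forms, so a six-membered carbocycle closes. C6-C7 rises to a double bond. C5-C6 drops to a single bond, C7-C1 drops to a single bond, and C2-C3 drops to a single bond. The acetoxy group stands on C1, whereas C5 is an unsubstituted methylene end. C2 and C3 each carry a carbonyl group of the five-membered anhydride ring.

The forecaster reasoned that the oxygen on C1 would feed electron density into the diene unit and that this density would be greatest at C5. It reasoned that the anhydride would act as a strong acceptor. The addition was therefore expected to be polar and uneven between its two ends. The link from C5 to C2 should be the tighter of the two contacts at the saddle point, and the link from C1 to C3 should be the looser one. The forecaster argued that the pairing of donor and acceptor would bring the barrier down relative to an unactivated diene, and that the exo approach would cost somewhat more than the alternative. It expected a barrier of middling height for a gas-phase addition of this kind. The forecaster judged that the new contacts would still be stretched beyond their final single-bond values, and it concluded that the transition state should be called early.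

Now the calculation. For the naming of the two molecules, partner A is `[CH2:5]=[CH:6]/[CH:7]=[CH:1]/OC(C)=O`, which bears C1, C5, C6 and C7, and partner B is `O=C1[CH:2]=[CH:3]C(=O)O1`, which bears C2 and C3. The reacting atoms form a ring of six atoms at the exo transition state, and the path runs in one stage. The saddle point carries a single imaginary frequency of 419i cm-1.

The geometry comes next, beginning at the methylene end. The optimised saddle point has C5-C2 measuring 2.17 Å at the transition state. On this distance, the forecast of 2.20 Å for C5-C2 is 0.03 Å longer than the calculated value and counts as a hit. At the carbon that bears the acetoxy group, the same structure has C1-C3 measuring 2.37 Å. The forecast of 2.40 Å for C1-C3 is 0.03 Å longer than the calculated value and counts as a hit. Set side by side, C1-C3 at the transition state, 2.37 Å, is longer than C5-C2, 2.17 Å. Both contacts end alike, with C5-C2 measuring 1.54 Å at the product end of the path and C1-C3 measuring 1.54 Å.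

How far has the bonding come at this point? A convention is needed: by bond order is meant the Wiberg bond order in the IAO basis, by charge the IAO charge, at B3LYP-D3(BJ)/def2-SVP. In these terms, C5-C2 has made 39% of its change in bond order at the transition state, and C1-C3 has made 28% of its change in bond order. The summary figure is that on average the two forming bonds stand at 33% of their change in bond order. Regarding the position of the saddle point along the path, the blind forecast that the transition state would be early holds: the saddle point is early.

The orbital energies of the separate molecules and the charge at the saddle point describe how the two molecules interact. Among the frontier orbitals, the gap from the HOMO of partner B to the LUMO of partner A at B3LYP-D3(BJ)/def2-SVP, 7.2 eV, is larger than the gap from the HOMO of partner A to the LUMO of partner B at B3LYP-D3(BJ)/def2-SVP, 2.9 eV. At the saddle point, partner A has given up 0.22 e of charge at the transition state.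

The energies remain, and they need a convention of their own: energies are given in electronic energy at ωB97M-V/def2-TZVP//B3LYP-D3(BJ)/def2-SVP in the gas phase, unless something else is named, and a barrier is counted from the separated molecules. The whole addition comes with a reaction energy of -44.6 kcal/mol in electronic energy between the separate, relaxed molecules of the two sides at ωB97M-V/def2-TZVP//B3LYP-D3(BJ)/def2-SVP in the gas phase. The choice of functional matters for the height of the saddle point, and two other methods are quoted for contrast. One is a barrier in electronic energy above the separated molecules at B3LYP-D3(BJ)/def2-SVP in the gas phase that comes to 5.3 kcal/mol. Another is a barrier in electronic energy above the separated molecules at ωB97X-D/6-311+G(d,p)//B3LYP-D3(BJ)/def2-SVP in the gas phase that comes to 12.6 kcal/mol. A continuum of solvent was also tried on the same structures: going from the gas phase to the SMD (solvation model based on density) continuum model of toluene at B3LYP-D3(BJ)/def2-SVP, in electronic energy, moves the barrier, counted from the separated molecules, by 0.6 kcal/mol, which counts as about the same. The reference method yields a barrier in electronic energy above the separated molecules at ωB97M-V/def2-TZVP//B3LYP-D3(BJ)/def2-SVP in the gas phase that comes to 13.0 kcal/mol. As to this height, the blind forecast of 15.0 kcal/mol for the barrier in electronic energy above the separated molecules at ωB97M-V/def2-TZVP//B3LYP-D3(BJ)/def2-SVP in the gas phase lies 2.0 kcal/mol over the calculated value and counts as a hit.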